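Let me read the drawing. One partner is `C[N+:8](=[CH2:7])[N-:4]C(=O)C(F)(F)F`. N8 carries a methyl group and is double-bonded to C7, a bare methylene end. N8 has the formal plus charge. N4, bonded to N8, has the formal minus charge, and N4 carries an acyl group: a carbonyl whose carbon holds a trifluoromethyl group. The other partner is `C[CH:5]=[CH2:6]`. C5 carries a methyl group and one hydrogen. C6 is a methylene end with nothing else on it. So each partner has one methylene end, C7 and C6, and one substituted end, N4 and C5.

Now the whole step: `C[N+:8](=[CH2:7])[N-:4]C(=O)C(F)(F)F.C[CH:5]=[CH2:6]>>C[N:8]1[CH2:7][CH2:6][C@@H:5](C)[N:4]1C(=O)C(F)(F)F`.

The step drawn here, read from left to right, is a 1,3-dipolar cycloaddition of an azomethine imine to an alkene.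

I list what the drawing demands. Two bonds form, C7-C6 and N4-C5. The two methylene ends join each other, and N4 joins C5. C7-N8 drops to a single bond. C6-C5 drops to a single bond. The formal charges on N8 and N4 are gone in the product. The product holds a five-membered ring. In it N8 and N4 stay bonded to each other, the methyl group stays on N8, the acyl group stays on N4, and C5 is a stereocentre. The transition state I follow is the exo one.

Two conventions, and then I walk the path. By bond order is meant the Wiberg bond order in the IAO basis, by charge the IAO charge. Here the level is B3LYP-D3(BJ)/def2-SVP in the gas phase, energies are told in electronic energy and a barrier is measured from the complex of the two partners, save where something else is named.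

I start with the pair C7 and C6, and beside it the pair N4 and C5. At 26% of the stretch of the path in which the bonds change, the electronic energy at B3LYP-D3(BJ)/def2-SVP in the gas phase is 6.0 kcal/mol above the complex of the two partners, with C7-C6 at 2.28 Å (bond order 0.27), N4-C5 at 2.48 Å (0.15).

Where does the transition state lie? The transition state lies at 35% of the stretch of the path in which the bonds change.

How high is it? The climb comes out as a barrier of 6.6 kcal/mol at B3LYP-D3(BJ)/def2-SVP in the gas phase, in electronic energy, above the complex of the two partners, and beside it stands a barrier of 10.7 kcal/mol at ωB97M-V/def2-TZVP//B3LYP-D3(BJ)/def2-SVP in the gas phase, in electronic energy, above the complex of the two partners.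

How far have the two forming bonds come at that saddle point? The two forming bonds have made 30% of their change in bond order at the transition state, on average: by that measure (under 40% early, over 60% late) it is early; where it lies on the way, in per cent of the stretch, is another measure.

Which of the two, C7-C6 or N4-C5, has come further there? At the transition state, C7-C6 is further along than N4-C5.

Do C7-C6 and N4-C5 change together or one after the other? Along the path C7-C6 changes before N4-C5. I take each bond on its own. C7-C6 reaches half of its change at 41% of the stretch of the path in which the bonds change. N4-C5 reaches half of its change at 61% of that stretch. Along the path the bonds change in one stage.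

I read C7-C6 and N4-C5 once more. At 98% of the stretch of the path in which the bonds change, the electronic energy at B3LYP-D3(BJ)/def2-SVP in the gas phase is 27.2 kcal/mol below the complex of the two partners, with C7-C6 at 1.54 Å (bond order 0.98), N4-C5 at 1.67 Å (0.85).

Still, the point at 98% of that stretch is not the path's end: its energy stands 10.7 kcal/mol above the minimum at the product end of the path. The step carries a -37.9 kcal/mol reaction energy at B3LYP-D3(BJ)/def2-SVP in the gas phase, in electronic energy, between the minima at the two ends of the path.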